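In `C[CH2:7][OH:4].C/[N:3]=[CH:9]/C1OCCO1>>C[CH:7]=[O:4].C[NH:3][CH2:9]C1OCCO1`, the bonds to be made are H7-C9 and H4-N3, and the bonds to be broken are H7-C7 and O4-H4. The step drawn here, read from left to right, is an uncatalysed transfer of two hydrogens from an alcohol to an imine. The alcohol is ethanol: C7 carries a methyl group, O4, H7 and a further hydrogen, and O4 carries H4. The imine has a methyl group on N3, and N3 is doubly bonded to C9. C9 carries one hydrogen and a dioxolane ring, attached through the ring carbon that lies between the two ring oxygens; the ring has five members, three carbons and two oxygens. H7 passes from C7 to C9, and H4 passes from O4 to N3. C7-O4 rises to a double bond, and ethanol becomes acetaldehyde, with a methyl group and one hydrogen on C7. C9-N3 drops to a single bond, and the imine becomes an amine: N3 carries the former H4 and the methyl group, and C9, with two hydrogens, the former H7 among them, is a methylene carbon between N3 and the ring. Every structure stays as optimised in the gas phase; a solvent model changes the energy alone; barriers are told in electronic energy, at B3LYP-D3(BJ)/def2-SVP; barriers are heights above the separated molecules. The barrier of this step is 16.6 kcal/mol in the gas phase, 18.8 kcal/mol in a conductor-like polarizable continuum model of acetonitrile: a change of +2.2 kcal/mol. Taking the 167 counted steps of the class together, a median shift of +1.3 kcal/mol is found, and a span of +0.6 kcal/mol to +1.9 kcal/mol for eight of ten; this step belongs to those counted and lies above that span. Should a further step of the class come up, the estimate of the barrier in the conductor-like model of acetonitrile is the value in the gas phase plus 1.3 kcal/mol; the margin on that is 0.7 kcal/mol (so far does the span reach from its median); the margin speaks of the shift alone and leaves open whether the continuum model is right; more than half of the median shift is margin here (0.7 kcal/mol of 1.3 kcal/mol): the direction carries to a further step, the size much less so. With this step's own numbers the rule reads 16.6 kcal/mol plus 1.3 kcal/mol, or 17.9 kcal/mol, while the conductor-like model of acetonitrile gives 18.8 kcal/mol, and that leaves 0.9 kcal/mol, outside the margin; had nothing been added, 2.2 kcal/mol would lie between the two. On the same geometries the more reliable ωB97M-V/def2-TZVP gives this step a gas-phase barrier of 28.7 kcal/mol.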